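`COC(=O)O[C:3]([CH2:7][CH2:2][CH:8]=[CH2:4])=[CH2:5]`

Student: If a paper quotes a barrier for this rearrangement, how far does the number depend on the level at which it was obtained?

Tutor: Begin with the ring of atoms in which the bonds change. At the saddle point the reacting atoms C3, C5, C4, C8, C2 and C7 form a ring of six atoms, and its shape is a chair. To see where that ring comes from, read the reactant `COC(=O)O[C:3]([CH2:7][CH2:2][CH:8]=[CH2:4])=[CH2:5]`. C3 carries the carbonate oxygen and a double bond to the methylene end C5. From C3 a chain runs through C7 and C2 to C8, and C8 is doubly bonded to the terminal carbon C4. The two methylene ends C4 and C5 are unconnected in the drawing.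

Now read the product `COC(=O)O[C:3](=[CH2:7])[CH2:5][CH2:4][CH:8]=[CH2:2]`. C4-C5 forms, and C2-C7 breaks. C7-C3 rises to a double bond and C3-C5 drops to a single bond. On the other side of the ring, C8-C2 rises to a double bond and C4-C8 drops to a single bond. Strip the labels away and both sides are the same molecule, `C=CCCC(=C)OC(=O)OC`: the carbon skeleton has only exchanged the roles of its atoms.

The saddle point and the minima on both sides of it were optimised at B3LYP-D3(BJ)/def2-SVP in the gas phase. Every other level is a single point on those structures. Two things are open. How high is the barrier at each level? And by how much does each level differ from the one that gave the structures?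

One convention is needed before any energy: unless something else is named, an energy here is an electronic energy at B3LYP-D3(BJ)/def2-SVP in the gas phase, and a barrier is counted from the reactant at its lowest located minimum.

For the height of the barrier, keeping the structures of the saddle point and of the minima on both sides as B3LYP-D3(BJ)/def2-SVP gave them, the barrier in electronic energy above the reactant at its lowest located minimum in the gas phase is 33.4 kcal/mol at B3LYP-D3(BJ)/def2-SVP, 32.7 kcal/mol at B3LYP-D3(BJ)/def2-TZVP, 35.6 kcal/mol at M06-2X/6-31G(d) and 37.8 kcal/mol at ωB97M-V/def2-TZVP.

Next come the reaction energies, which compare a molecule with itself. At the level of the structures the result is a reaction energy of 0.0 kcal/mol in electronic energy between the separate, relaxed molecules of the two sides at B3LYP-D3(BJ)/def2-SVP in the gas phase. The second level yields a reaction energy of 0.0 kcal/mol in electronic energy between the separate, relaxed molecules of the two sides at B3LYP-D3(BJ)/def2-TZVP//B3LYP-D3(BJ)/def2-SVP in the gas phase. The third yields a reaction energy of 0.0 kcal/mol in electronic energy between the separate, relaxed molecules of the two sides at M06-2X/6-31G(d)//B3LYP-D3(BJ)/def2-SVP in the gas phase. The fourth yields a reaction energy of 0.0 kcal/mol in electronic energy between the separate, relaxed molecules of the two sides at ωB97M-V/def2-TZVP//B3LYP-D3(BJ)/def2-SVP in the gas phase.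

That leaves the shifts of the barrier, taken in the same order of levels. In electronic energy in the gas phase, the change from B3LYP-D3(BJ)/def2-SVP to B3LYP-D3(BJ)/def2-TZVP//B3LYP-D3(BJ)/def2-SVP moves the barrier, counted from the reactant at its lowest located minimum, by 0.7 kcal/mol, which counts as about the same. In electronic energy in the gas phase, the change from B3LYP-D3(BJ)/def2-SVP to M06-2X/6-31G(d)//B3LYP-D3(BJ)/def2-SVP raises the barrier, counted from the reactant at its lowest located minimum, by 2.2 kcal/mol. In electronic energy in the gas phase, the change from B3LYP-D3(BJ)/def2-SVP to ωB97M-V/def2-TZVP//B3LYP-D3(BJ)/def2-SVP raises the barrier, counted from the reactant at its lowest located minimum, by 4.4 kcal/mol.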